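Which of the two carbon bridges of the bicyclic ether `CC(=O)c1ccc([C:9]2=[C:8](C#N)[C@H:1]3[CH:3]=[CH:5][C@@H:2]2O3)cc1` comes off over the lower barrier, and what do the two transition states look like?

Start with the structure as drawn. C1 and C2 are the bridgehead carbons, and a single oxygen links them. C1 is also bonded to C3 and C8, and C2 is also bonded to C5 and C9. C3 and C5 form one bridge, a double bond with only hydrogen on each carbon. C8 and C9 form the other bridge, again a double bond. The cyano group sits on C8, and C9 carries an aryl ring with an acetyl group on it.

This gives a fork. On one path C1-C3 and C2-C5 break. C3 and C5 leave as `[CH:3]#[CH:5]`, and the remaining atoms make the substituted furan `CC(=O)c1ccc(-[c:9]2[cH:2]o[cH:1][c:8]2C#N)cc1`. On that path C1-C8 and C2-C9 gain double-bond character, C3-C5 rises to a triple bond, and C8-C9 drops to a single bond. On the other path C1-C8 and C2-C9 break. C8 and C9 leave as the alkyne `CC(=O)c1ccc(C#CC#N)cc1`, and the remaining atoms make the parent furan `[cH:5]1[cH:3][cH:1]o[cH:2]1`. On that path C1-C3 and C2-C5 gain double-bond character, C8-C9 rises to a triple bond, and C3-C5 drops to a single bond. Two bonds break on each path, no new bond forms between atoms that were apart, and the oxygen stays bonded to C1 and C2.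

The forecaster reasoned that both paths would gain from forming a furan ring, so that the groups on the departing bridge would make the difference. The forecaster argued that the cyano group and the aryl ring should stabilise the loosened carbon centres at C8 and C9. The forecaster expected the stability of the conjugated alkyne to show already along that path. The forecaster thought that bare ethyne would gain no conjugation and receive no such stabilisation. The forecaster expected that the loss of the more substituted bridge would have the lower barrier, by a clear gap.

Unless something else is named, an energy here is an electronic energy at ωB97M-V/def2-TZVP on geometries from B3LYP-D3(BJ)/def2-SVP in the gas phase, and a barrier is counted from the reactant at its lowest located minimum. The blind forecast that the loss of more substituted bridge path would have the lower barrier holds: the barrier in electronic energy above the reactant at its lowest located minimum at ωB97M-V/def2-TZVP//B3LYP-D3(BJ)/def2-SVP in the gas phase on the loss of more substituted bridge path, 39.7 kcal/mol, is lower than that on the loss of less substituted bridge path, 43.5 kcal/mol. As for the size of the gap, the blind forecast of 8.0 kcal/mol for the gap by which the loss of more substituted bridge path would lie below the other, both barriers taken in electronic energy above the reactant at its lowest located minimum at ωB97M-V/def2-TZVP//B3LYP-D3(BJ)/def2-SVP in the gas phase, came out 4.2 kcal/mol too large.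

The geometry of each saddle point comes next, read through the two breaking bonds of each path. The bond orders are of Wiberg's kind, in the IAO basis, at B3LYP-D3(BJ)/def2-SVP. C1-C3 and C2-C5 each end at a carbon that bears hydrogen, whereas C1-C8 ends at the cyano-bearing carbon and C2-C9 at the aryl-bearing one.

On the path that expels C3 and C5, the optimised structure has 2.14 Å for C1-C3 and 2.18 Å for C2-C5 at the transition state of the loss of less substituted bridge path. C1-C3 has made 60% of its change in bond order, and C2-C5 has made 62% of its change in bond order. Read as a pair, at the transition state of the loss of less substituted bridge path, C2-C5 and C1-C3 are about equally far along.

Turning to the path that expels C8 and C9, the optimised structure has 2.27 Å for C1-C8 and 2.06 Å for C2-C9 at the transition state of the loss of more substituted bridge path. C1-C8 has made 67% of its change in bond order, and C2-C9 has made 54% of its change in bond order.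

Where the two saddle points stand on their paths is a question for both at once. The transition state is late in both paths.

Now the two paths side by side. Of the two, the loss of more substituted bridge path is favoured over the loss of less substituted bridge path, of the paths computed. In terms of the barriers, the barrier in electronic energy above the reactant at its lowest located minimum at ωB97M-V/def2-TZVP//B3LYP-D3(BJ)/def2-SVP in the gas phase of the loss of less substituted bridge path lies 3.8 kcal/mol above that of the loss of more substituted bridge path.

The two product sides can be compared as well, each one an alkyne and a furan as separate molecules. For these, the reaction energy in electronic energy between the separate, relaxed molecules of the two sides at ωB97M-V/def2-TZVP//B3LYP-D3(BJ)/def2-SVP in the gas phase on the loss of less substituted bridge path, 19.2 kcal/mol, is higher than that on the loss of more substituted bridge path, 18.1 kcal/mol.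

A final comparison returns to the barriers: the barrier in electronic energy above the reactant at its lowest located minimum at B3LYP-D3(BJ)/def2-SVP in the gas phase on the loss of more substituted bridge path, 32.8 kcal/mol, is lower than that on the loss of less substituted bridge path, 39.9 kcal/mol.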